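`C[C:8]1(C)[C:6](c2ccoc2)=[CH:9][CH2:5][S:4]1(=O)=O`

A student asks: how high is the barrier of this step, and how far does that number differ from one level of theory to another?

Let us begin with the bonds C8-S4 and C5-S4 in this reaction: `C[C:8]1(C)[C:6](c2ccoc2)=[CH:9][CH2:5][S:4]1(=O)=O>>C[C:8](C)=[C:6](c1ccoc1)[CH:9]=[CH2:5].O=[S:4]=O`. Both of them break, and S4 leaves with its two oxygens. No pair of atoms becomes newly bonded. Among the carbons left behind, C8-C6 rises to a double bond, C9-C5 rises to a double bond, and C6-C9 drops to a single bond. The reactant is drawn as a five-membered ring that holds one sulfur atom. C8 bears two methyl groups, and C6 bears a furan ring.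

As drawn, from left to right, this step is a cheletropic loss of sulfur dioxide from a 3-sulfolene to a diene.

The saddle point of this step and the minima on both sides were optimised at B3LYP-D3(BJ)/def2-SVP, and each of the other levels is a single point on those structures. So we have two questions to put. Which barrier does each level give for this saddle point? And how far apart do those numbers stand?

What follows is electronic energy at B3LYP-D3(BJ)/def2-SVP in the gas phase, with each barrier counted from the reactant at its lowest located minimum, wherever nothing else is named. On the optimised structures, the step has a 22.8 kcal/mol barrier above the reactant at its lowest located minimum, in electronic energy at B3LYP-D3(BJ)/def2-SVP in the gas phase. A single point on the same structures yields a 27.0 kcal/mol barrier above the reactant at its lowest located minimum, in electronic energy at B3LYP-D3(BJ)/def2-TZVP//B3LYP-D3(BJ)/def2-SVP in the gas phase. Another single point yields a 34.1 kcal/mol barrier above the reactant at its lowest located minimum, in electronic energy at M06-2X/def2-TZVP//B3LYP-D3(BJ)/def2-SVP in the gas phase. A third brings a 35.9 kcal/mol barrier above the reactant at its lowest located minimum, in electronic energy at ωB97M-V/def2-TZVP//B3LYP-D3(BJ)/def2-SVP in the gas phase. The fourth brings a 31.5 kcal/mol barrier above the reactant at its lowest located minimum, in electronic energy at ωB97X-D/def2-SVP//B3LYP-D3(BJ)/def2-SVP in the gas phase.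

Now take the two ends of the step, the reactant on one side and the diene with sulfur dioxide on the other. The optimised minima give a reaction energy of 13.4 kcal/mol between the separate, relaxed molecules of the two sides, in electronic energy at B3LYP-D3(BJ)/def2-SVP in the gas phase. In the same sequence, the single points give a reaction energy of 15.4 kcal/mol between the separate, relaxed molecules of the two sides, in electronic energy at B3LYP-D3(BJ)/def2-TZVP//B3LYP-D3(BJ)/def2-SVP in the gas phase, and then a reaction energy of 19.8 kcal/mol between the separate, relaxed molecules of the two sides, in electronic energy at M06-2X/def2-TZVP//B3LYP-D3(BJ)/def2-SVP in the gas phase. The remaining two are a reaction energy of 20.0 kcal/mol between the separate, relaxed molecules of the two sides, in electronic energy at ωB97M-V/def2-TZVP//B3LYP-D3(BJ)/def2-SVP in the gas phase and a reaction energy of 16.7 kcal/mol between the separate, relaxed molecules of the two sides, in electronic energy at ωB97X-D/def2-SVP//B3LYP-D3(BJ)/def2-SVP in the gas phase.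

That leaves your second question, so let us return to the barriers and set each single point beside the level of the geometry, keeping the same sequence. Here is the opening comparison: with B3LYP-D3(BJ)/def2-SVP as the reference, B3LYP-D3(BJ)/def2-TZVP//B3LYP-D3(BJ)/def2-SVP gives a barrier, counted from the reactant at its lowest located minimum, that is 4.2 kcal/mol higher, in electronic energy in the gas phase. For the next single point, with B3LYP-D3(BJ)/def2-SVP as the reference, M06-2X/def2-TZVP//B3LYP-D3(BJ)/def2-SVP gives a barrier, counted from the reactant at its lowest located minimum, that is 11.3 kcal/mol higher, in electronic energy in the gas phase. For the third, with B3LYP-D3(BJ)/def2-SVP as the reference, ωB97M-V/def2-TZVP//B3LYP-D3(BJ)/def2-SVP gives a barrier, counted from the reactant at its lowest located minimum, that is 13.1 kcal/mol higher, in electronic energy in the gas phase. And for the fourth, with B3LYP-D3(BJ)/def2-SVP as the reference, ωB97X-D/def2-SVP//B3LYP-D3(BJ)/def2-SVP gives a barrier, counted from the reactant at its lowest located minimum, that is 8.7 kcal/mol higher, in electronic energy in the gas phase.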